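The trifluoromethyl member: `C/[N:7]=[CH:5]/[O:9][C:8](=O)C(F)(F)F>>C[N:7]([CH:5]=[O:9])[C:8](=O)C(F)(F)F`. The hydrogen member: `C/[N:7]=[CH:5]/[O:9][CH:8]=O>>C[N:7]([CH:5]=[O:9])[CH:8]=O`.

One class holds both reactions shown: taken from left to right as drawn, either one is a Mumm rearrangement.

Same skeleton in both members: the left-hand side is an open chain, with a methyl group on N7, N7 double-bonded to C5, C5 carrying one hydrogen and O9, and O9 single-bonded to the carbonyl carbon C8. The right-hand side of each is one molecule in which N7 carries three carbons: the methyl carbon, C5 and C8. C5 is now a formyl carbon, with O9 as its carbonyl oxygen. New on the right-hand side: the N7-C8 bond. Gone: the O9-C8 bond. C5-O9 rises to a double bond, and C5-N7 drops to a single bond. The one group that differs stands on C8: a trifluoromethyl group in the trifluoromethyl member, a hydrogen in the hydrogen member. Note to self on where it sits: on both sides it is directly on C8, an atom whose bonds change, and it is bonded to neither N7 nor O9. On the left-hand side C8 stands between that group and O9; on the right-hand side C8 stands between that group and N7.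

Reaction energies are ranked with their signs, the more negative being the lower, and not ranked at 1.0 kcal/mol or less apart; structures are not part of the comparison: reactants and products are those optimised at B3LYP-D3(BJ)/def2-SVP for both levels; one definition serves both members: right-hand side less left-hand side, taken between the reactant and the product, each at its lowest located minimum; what is compared throughout is the electronic reaction energy in the gas phase.

The trifluoromethyl member has a reaction energy of -19.3 kcal/mol at M06-2X/def2-TZVP, the hydrogen member one of -20.4 kcal/mol; the two differ by 1.1 kcal/mol, with the hydrogen member the lower.

Taken at ωB97M-V/def2-TZVP, the reaction energy is -19.6 kcal/mol in the trifluoromethyl member's case and -20.7 kcal/mol in the hydrogen member's; the two differ by 1.1 kcal/mol, with the hydrogen member the lower.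

The difference, the hydrogen member's reaction energy less the trifluoromethyl member's, is itself a reaction energy: that of a formal exchange, the hydrogen member's reaction run forwards and the trifluoromethyl member's run backwards.

The trifluoromethyl member's reaction energy shifts by -0.3 kcal/mol between M06-2X/def2-TZVP and ωB97M-V/def2-TZVP; the hydrogen member's shifts by -0.3 kcal/mol: the difference stays at -1.1 kcal/mol, the same to the tenth.

From 117 reactions of this class 141 pairs were formed and counted: a pair's difference changes by a median of 0.2 kcal/mol, against 0.3 kcal/mol for a reaction energy alone, both as sizes; in eight pairs out of ten the change is 0.9 kcal/mol or less; of 108 pairs with a lower member at M06-2X/def2-TZVP, that member is still the lower at ωB97M-V/def2-TZVP in 105, the other one in none, and the call is too close in 3; this pair was itself counted for the class.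

For one more pair from the class, estimate the difference at ωB97M-V/def2-TZVP by the one at M06-2X/def2-TZVP; eight times out of ten the two lie within 0.9 kcal/mol; the lower member stays the lower in 105 of 108 pairs that can be ranked; single reaction energies are shifted more, but less than twice as much: 0.3 kcal/mol against 0.2 kcal/mol in the median; whether either level is right in itself, these counts do not say.

The rule holds exactly here: the difference is the same to the tenth at both settings; the ranking is the same both times: the hydrogen member lies lower at M06-2X/def2-TZVP and at ωB97M-V/def2-TZVP.

How often such an estimate holds was counted on some computed cases of the class; for further cases it may hold less often.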